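A methoxycarbonyl group sits on the negatively charged nitrogen of one reactant, a methyl group sits on the positively charged nitrogen next to it, and the other reactant is a terminal alkyne whose internal carbon bears a chain of two methylene groups ending in a methoxy group: `COC(=O)[N-:6][N+:8](C)=[CH2:1].COCC[C:2]#[CH:4]>>COCC[C:2]1=[CH:4][CH2:1][N:8](C)[N:6]1C(=O)OC`. As drawn, from left to right, this step is a 1,3-dipolar cycloaddition of an azomethine imine to an alkyne. The three reacting atoms of the azomethine imine are N6, N8 and C1. N6 carries the formal negative charge and the methoxycarbonyl group, N8 carries the formal positive charge, and a double bond joins N8 to the methylene carbon C1. In the alkyne, a triple bond links C2, which bears the chain, to the terminal carbon C4, which bears one hydrogen. Two bonds form: C1-C4 joins the methylene carbon to the terminal alkyne carbon, and N6-C2 joins the acylated nitrogen to the carbon that bears the chain. C1-N8 drops to a single bond, and C4-C2 drops to a double bond. New in the product is a five-membered ring with both nitrogens neutral, in which C2 now bears N6 and C4 now bears C1. Harmonic frequencies, geometries and energies all come from B3LYP-D3(BJ)/def2-SVP; ideal gases, 1 atm each, 298.15 K; both barriers are heights above the separated molecules; throughout this class two molecules meet at the saddle point. A Gibbs free energy of activation adds to the electronic barrier the changes in zero-point energy, thermal enthalpy and, times minus the temperature, entropy. +14.0 kcal/mol: that is the correction of this step, whose barrier is 2.1 kcal/mol in electronic energy and 16.1 kcal/mol in free energy. The entropy term alone comes to +13.3 kcal/mol: at the saddle point two molecules move as one unit, and free motion has turned into vibration. Four in five of 392 counted steps of the class show a correction from +12.7 kcal/mol to +15.4 kcal/mol, median +13.9 kcal/mol; this step's correction lies inside that range. Expect a further step's barrier in free energy to be its electronic barrier plus 13.9 kcal/mol, with a margin of 1.5 kcal/mol, as in at least four of five counted steps of the class. For this step the sum is 16.0 kcal/mol, the computed barrier 16.1 kcal/mol: a gap of 0.1 kcal/mol, inside the margin.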